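`[BH3-:5][NH3+:7].CCC[N:6]=[CH2:4]>>[BH2:5][NH2:7].CCC[NH:6][CH3:4]`

`[BH3-:5][NH3+:7].N#CC[N:6]=[CH2:4]>>[BH2:5][NH2:7].N#CC[NH:6][CH3:4]`

The pair shown is made of two reactions of a single class: from left to right as drawn, a transfer of two hydrogens from an amine borane to an imine each time.

What stays the same in both reactions is the amine borane on the left-hand side, with formal charges on B5 and N7, and the methylene end of the imine beside it, C4 double-bonded to N6. On the right-hand side of the propyl member and of the cyanomethyl member stand two molecules: a neutral one holding B5 and N7, and a secondary amine in which C4 is a methyl carbon on N6. The right-hand side has the bonds H7-N6 and H5-C4, which the left-hand side has not; H7-N7 and B5-H5 are gone, and C4-N6 drops to a single bond. The one group changed is the substituent on N6, propyl in the propyl member and cyanomethyl in the cyanomethyl member. On each side it stands on N6 itself, an atom whose bonds change, next to C4. The cyano group is joined to N6 through one methylene carbon.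

The four reaction energies are computed at B3LYP-D3(BJ)/def2-SVP for the gas phase; neither kind of energy has structures of its own: structures and harmonic frequencies are those of B3LYP-D3(BJ)/def2-SVP; right-hand side less left-hand side, taken between the separate, relaxed molecules of the two sides: that is either member's reaction energy; reaction energies are ranked with their signs, the more negative being the lower, and not ranked at 1.0 kcal/mol or less apart; in the free energies the temperature is 298.15 K and each molecule is an ideal gas at 1 atm. For the reaction energy in electronic energy the calculation returns -30.9 kcal/mol for the propyl member and -35.3 kcal/mol for the cyanomethyl member: the cyanomethyl member is lower in reaction energy by 4.4 kcal/mol. In free energy the reaction energy of the propyl member is -29.4 kcal/mol and that of the cyanomethyl member -33.5 kcal/mol: a difference of 4.1 kcal/mol, and the cyanomethyl member lies lower. The cyanomethyl member's reaction energy less the propyl member's equals the energy of an exchange on paper, in which the cyanomethyl member's reaction runs forwards and the propyl member's backwards. On going from electronic energy to free energy the reaction energy of the propyl member shifts by +1.5 kcal/mol, the one of the cyanomethyl member by +1.8 kcal/mol: the difference goes from -4.4 kcal/mol to -4.1 kcal/mol, a change of 0.3 kcal/mol. For this class the count runs over 151 pairs, which draw on 125 reactions: 0.4 kcal/mol is the median size of a difference's change, 2.0 kcal/mol that of a reaction energy's shift; in eight pairs out of ten the change is 0.8 kcal/mol or less; ranking is possible in electronic energy for 95 pairs: in free energy the ranking comes out the same in 83, opposite in none, too close to call in 12; this pair was itself counted. For a pair of the class that was not counted, take the difference in free energy to be its value in electronic energy: within 0.8 kcal/mol of that value eight times out of ten; the ranking is kept in 83 of 95 ranked pairs; one reaction energy alone shifts by 2.0 kcal/mol in the median, at least double the 0.4 kcal/mol of a difference; agreement between the two settings is counted; the accuracy of the harmonic treatment is a separate matter. Carried over unchanged, this pair's difference would be off by 0.3 kcal/mol, within the 0.8 kcal/mol allowed; in electronic energy as in free energy, the lower reaction energy belongs to the cyanomethyl member.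

How often such an estimate holds was counted on some computed cases of the class; for further cases it may hold less often.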